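`CC[C@@H]1[C@@H](C(=O)OC)[C@H:9]2[CH:3]=[N:4][C@:1]1(C)[N:8]=[N:6]2>>CC[C@@H]1[C@@H](C(=O)OC)[CH:9]=[CH:3][N:4]=[C:1]1C.[N:6]#[N:8]`

`COC(=O)[C@@H]1[C@@H](OC)[C@:1]2(C)[N:4]=[CH:3][C@H:9]1[N:6]=[N:8]2>>COC(=O)[C@@H]1[C@@H](OC)[C:1](C)=[N:4][CH:3]=[CH:9]1.[N:6]#[N:8]`

One class holds both reactions shown: taken from left to right as drawn, either one is a retro-Diels-Alder loss of dinitrogen from the bridged adduct of an azine and an alkene or allene.

One change separates the two drawings: the ethyl member carries an ethyl group at the spot where the methoxy member carries a methoxy group. The atom labels mean the same thing in both, so everything about the reacting atoms can be written once. Left-hand side: a single bridged bicyclic molecule. Its bridgeheads, C1 and C9, are linked by three bridges of two atoms each: N8 and N6, joined by a double bond; N4 and C3, joined by a double bond; and two saturated carbons. Right-hand side: two molecules, dinitrogen and a six-membered ring with one nitrogen in it. C1-N8 breaks and N6-C9 breaks, so dinitrogen stands apart from the ring. No bond on the right joins a pair of atoms that was unbonded on the left. What the right-hand side has new lies in the bond types: C1-N4 rises to a double bond, C9-C3 rises to a double bond, N8-N6 rises to a triple bond, and C3-N4 drops to a single bond. The changed group sits on the saturated bridge carbon bonded to C1, and its partner carbon, bonded to C9, bears the ester group. That puts the group next to C1 and on no atom whose bonds change, attached through carbon in the ethyl member and through oxygen in the methoxy member. On the right-hand side it stands on the ring carbon next to C1.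

Two reaction energies within 1.0 kcal/mol of each other are too close to call; otherwise the more negative one is named as the lower; the same structures, those optimised at B3LYP-D3(BJ)/def2-SVP, are used at both levels; right-hand side less left-hand side, taken between the separate, relaxed molecules of the two sides: that is either member's reaction energy; only the level changes; the reaction energies stay electronic and in the gas phase.

At B3LYP-D3(BJ)/def2-SVP the ethyl member shows a reaction energy of -31.7 kcal/mol, the methoxy member one of -30.6 kcal/mol, so that the ethyl member lies 1.1 kcal/mol lower.

The reaction energies at B3LYP-D3(BJ)/def2-TZVP are -38.4 kcal/mol (the ethyl member) and -36.9 kcal/mol (the methoxy member); the difference comes to 1.5 kcal/mol, and the lower value belongs to the ethyl member.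

Subtracting the ethyl member's reaction energy from the methoxy member's gives the energy of a formal exchange: the methoxy member's reaction forwards, the ethyl member's backwards.

The step from B3LYP-D3(BJ)/def2-SVP to B3LYP-D3(BJ)/def2-TZVP changes the reaction energy of the ethyl member by -6.7 kcal/mol and that of the methoxy member by -6.3 kcal/mol; that takes the difference from +1.1 kcal/mol to +1.5 kcal/mol: a change of 0.4 kcal/mol.

For 416 counted pairs from 385 reactions of the class, this change of level shifts a reaction energy by 5.7 kcal/mol and the difference within a pair by 0.2 kcal/mol, median sizes; in eight pairs out of ten the difference changes by at most 0.5 kcal/mol; a lower member can be named at B3LYP-D3(BJ)/def2-SVP in 191 pairs: at B3LYP-D3(BJ)/def2-TZVP the same member is lower in 182, the other in none, and the call is too close in 9; the pairs counted for the class include this pair.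

In the case of one more pair from this class, estimate the difference at B3LYP-D3(BJ)/def2-TZVP by the one at B3LYP-D3(BJ)/def2-SVP; eight times out of ten the two lie within 0.5 kcal/mol; of the 191 ranked pairs the ranking survives in 182; one reaction energy alone shifts by 5.7 kcal/mol in the median, at least double the 0.2 kcal/mol of a difference; what is measured is the change of level, not the error of either level.

For this pair the rule is off by 0.4 kcal/mol, a miss within the 0.5 kcal/mol that covers eight pairs in ten; the ranking is the same both times: the ethyl member lies lower at B3LYP-D3(BJ)/def2-SVP and at B3LYP-D3(BJ)/def2-TZVP.

How often such an estimate holds was counted on some computed cases of the class; for further cases it may hold less often.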